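`C[S:4]CC1CCC1.CC(=O)[CH2:1][Br:3]`

On the left of the board we have a sulfur, S4, carrying a methyl group and a cyclobutylmethyl group, and a methylene carbon, C1, that sits between a carbonyl carbon and Br3: `C[S:4]CC1CCC1.CC(=O)[CH2:1][Br:3]>>CC(=O)[CH2:1][S@+:4](C)CC1CCC1.[Br-:3]`. The ring stands one methylene away from S4. On the right S4 carries three carbon groups and a formal positive charge, and Br3 stands alone as bromide. So two neutral partners give a cation and an anion. S4-C1 forms and C1-Br3 breaks. The step drawn here, read from left to right, is a bimolecular alkylation of a sulfide by an alkyl halide to a sulfonium salt.

What would we expect from these structures alone? The forecaster reasoned that the carbonyl group next to C1 would help the substitution and that the soft sulfur would help as well. The forecaster thought that neutral partners turning into an ion pair would still cost energy at the barrier. The forecaster judged the height of the barrier from these opposing effects. The forecaster argued that charge separation would build up along the way, so the transition state should be late. The forecaster expected C1-Br3 to change before S4-C1. The whole change should run in one stage through a single transition state, with no intermediate.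

Now we follow the atoms along the path. What follows is electronic energy at B3LYP-D3(BJ)/ma-def2-SVP (with p functions on hydrogen) in a conductor-like polarizable continuum model of acetonitrile wherever nothing else is named, with each barrier counted from the complex of the two partners; the geometries were optimised in that medium too. By bond order is meant the Wiberg bond order in the IAO basis. We begin with S4, C1 and Br3, and at 4% of the stretch of the path in which the bonds change the electronic energy at B3LYP-D3(BJ)/ma-def2-SVP (with p functions on hydrogen) in a conductor-like polarizable continuum model of acetonitrile is 3.0 kcal/mol above the complex of the two partners, with S4-C1 at 2.88 Å (bond order 0.06), C1-Br3 at 2.06 Å (0.87).

Where does the transition state lie? The transition state lies at 47% of the stretch of the path in which the bonds change. The blind forecast that the transition state would be late does not hold: the two forming and breaking bonds have made 46% of their change in bond order at the transition state, on average: by that measure (under 40% early, over 60% late) it is central; where it lies on the way, in per cent of the stretch, is another measure.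

We stay at that saddle point and ask for its height. For this the calculation gives a barrier in electronic energy above the complex of the two partners at ωB97M-V/def2-TZVP//B3LYP-D3(BJ)/ma-def2-SVP (with p functions on hydrogen) in a conductor-like polarizable continuum model of acetonitrile that comes to 17.0 kcal/mol. The path itself carries a barrier in electronic energy above the complex of the two partners at B3LYP-D3(BJ)/ma-def2-SVP (with p functions on hydrogen) in a conductor-like polarizable continuum model of acetonitrile that comes to 10.3 kcal/mol. The blind forecast of 15.0 kcal/mol for the barrier in electronic energy above the complex of the two partners at B3LYP-D3(BJ)/ma-def2-SVP (with p functions on hydrogen) in a conductor-like polarizable continuum model of acetonitrile was 4.7 kcal/mol too high.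

How do C1-Br3 and S4-C1 run along the stretch? C1-Br3 reaches half of its change at 45% of the stretch of the path in which the bonds change, and S4-C1 reaches half of its change at 55% of that stretch. The blind forecast that C1-Br3 would change before S4-C1 along the path has the numbers leaning in its favour: they put C1-Br3 ahead, though not by enough on every measure for a firm call. As for the shape of the whole profile, the forecast that the path would run in one stage holds: the path runs in one stage.

Beyond the saddle point we turn to S4, C1 and Br3 once more, and at 73% of the stretch of the path in which the bonds change the electronic energy at B3LYP-D3(BJ)/ma-def2-SVP (with p functions on hydrogen) in a conductor-like polarizable continuum model of acetonitrile is 5.6 kcal/mol above the complex of the two partners, with S4-C1 at 2.18 Å (bond order 0.69), C1-Br3 at 2.71 Å (0.18). At 73% of that stretch the path is not yet at its end: the energy there lies 12.9 kcal/mol above the minimum at the product end of the path. The whole step carries a -7.3 kcal/mol reaction energy in electronic energy between the minima at the two ends of the path at B3LYP-D3(BJ)/ma-def2-SVP (with p functions on hydrogen) in a conductor-like polarizable continuum model of acetonitrile.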